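Two starting structures meet: `C[Si](C)(C)[N:4]=[N+:2]=[N-:3]` and `COC(=O)C[C:9]#[CH:1]`. In the first, the trimethylsilyl group stands on N4, N2 is the central nitrogen of the chain, and N3 is the terminal nitrogen. In the second, C1 carries the hydrogen of the triple bond, and C9 carries the methylene group that leads to the ester group. Each end of the nitrogen chain can bond to one end of the triple bond, so a ring of five atoms closes. There are two ways to pair these ends.

The substituted carbon at substituted nitrogen path is drawn as `C[Si](C)(C)[N:4]=[N+:2]=[N-:3].COC(=O)C[C:9]#[CH:1]>>COC(=O)C[c:9]1[n:4]([Si](C)(C)C)[n:2][n:3][cH:1]1`. N4-C9 and N3-C1 form here. The ring of its product has the silyl-bearing N4 joined directly to C9, the carbon with the ester side chain. The substituted carbon at terminal nitrogen path is drawn as `C[Si](C)(C)[N:4]=[N+:2]=[N-:3].COC(=O)C[C:9]#[CH:1]>>COC(=O)C[c:9]1[n:3][n:2][n:4]([Si](C)(C)C)[cH:1]1`. N4-C1 and N3-C9 form here. In this product N4 is joined to C1, which carries the ring hydrogen, and the side chain stands on C9, next to N3. The atoms are the same and the pairing differs.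

How far have the new bonds come at each transition state? On both paths the reacting atoms form a ring of five atoms. The bond orders are of Wiberg's kind, in the IAO basis and the charges are IAO charges, at B3LYP-D3(BJ)/def2-SVP. N4-C9 has made 23% of its change in bond order at the transition state of the substituted carbon at substituted nitrogen path, and N3-C1 has made 27% of its change in bond order. On the partner path, N4-C1 has made 24% of its change in bond order at the transition state of the substituted carbon at terminal nitrogen path, and N3-C9 has made 22% of its change in bond order.

Does one new bond run ahead of its partner? At the transition state of the substituted carbon at substituted nitrogen path, N3-C1 and N4-C9 are about equally far along. Likewise, N4-C1 and N3-C9 are about equally far along at the transition state of the substituted carbon at terminal nitrogen path.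

Where do these saddle points stand between the starting structures and the products? The transition state is early in both paths.

How high is each barrier, and which path has the smaller one? Unless something else is named, barriers are counted from the separated molecules and given in electronic energy, in the gas phase, at ωB97M-V/def2-TZVP//B3LYP-D3(BJ)/def2-SVP. In the calculation, from the substituted carbon at substituted nitrogen path to the substituted carbon at terminal nitrogen path the barrier in electronic energy above the separated molecules at ωB97M-V/def2-TZVP//B3LYP-D3(BJ)/def2-SVP in the gas phase goes up by 1.9 kcal/mol, from 19.8 kcal/mol to 21.7 kcal/mol. The substituted carbon at substituted nitrogen path is favoured over the substituted carbon at terminal nitrogen path, of the paths computed.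

How does charge lie on the reacting atoms? The two paths are about the same in the charge on N4 and the charge on N3, all at the transition state. Turning to the two carbons of the triple bond, the calculation has -0.01 e on C9 at the transition state of the substituted carbon at substituted nitrogen path and -0.21 e on C1. The partner path shows -0.19 e on C1 at the transition state of the substituted carbon at terminal nitrogen path and -0.04 e on C9.

And the two ring products, how do they compare? The reaction energy in electronic energy between the separate, relaxed molecules of the two sides at ωB97M-V/def2-TZVP//B3LYP-D3(BJ)/def2-SVP in the gas phase on the substituted carbon at substituted nitrogen path, -69.5 kcal/mol, and that on the substituted carbon at terminal nitrogen path, -70.4 kcal/mol, are about the same.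

A second pair of barriers stands beside the first. The barrier in electronic energy above the separated molecules at B3LYP-D3(BJ)/def2-SVP in the gas phase on the substituted carbon at terminal nitrogen path, 16.5 kcal/mol, is higher than that on the substituted carbon at substituted nitrogen path, 12.6 kcal/mol.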